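`C=[C:8]([C-:4]=[NH2+:1])[CH2:9]O`

Two bonds carry this rearrangement: C9-C4 forms and C9-C8 breaks. In the reactant `C=[C:8]([C-:4]=[NH2+:1])[CH2:9]O` the hydroxymethyl carbon C9 is attached to C8, the substituted carbon of a terminal alkene, and C8 in turn is attached to C4, which is drawn with a negative formal charge and a double bond to the positively charged nitrogen N1. In the product `C=[C:8]=[C:4]([NH2:1])[CH2:9]O` the hydroxymethyl group stands on C4. The shift of C9 is thus one between neighbouring carbons. Two further changes can be read from the drawings. C4-N1 drops to a single bond, which leaves a neutral amino group, and C4-C8 rises to a double bond, which makes C8 the central carbon of an allene. The formal charges of the reactant are gone in the product.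

At the saddle point C9, C8 and C4 form a ring of three reacting atoms, and the changing bond C4-N1 lies outside that ring. The saddle point and the minima on both sides of it were optimised at a single level, and every other level enters as a single point on those structures. Two questions are open for a review of this case. How high is the barrier for moving a carbon substituent from C8 to C4 in this way? And by how much does the value differ among the levels applied to this saddle point?

As to the convention used in what follows, the level is B3LYP-D3(BJ)/def2-SVP in the gas phase and the energies are given in electronic energy, unless something else is named; a barrier is counted from the minimum at the reactant end of the path. For the barriers themselves, with the saddle point and the minima on both sides kept as optimised at B3LYP-D3(BJ)/def2-SVP, the barrier in electronic energy above the minimum at the reactant end of the path in the gas phase comes to 43.0 kcal/mol at B3LYP-D3(BJ)/def2-SVP, 42.9 kcal/mol at B3LYP/def2-SVP, 42.1 kcal/mol at M06-2X/def2-TZVP and 44.6 kcal/mol at ωB97M-V/def2-TZVP.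

The reaction energies deserve a separate look. The geometry's own level yields a reaction energy of -15.6 kcal/mol in electronic energy between the minima at the two ends of the path at B3LYP-D3(BJ)/def2-SVP in the gas phase. The single points then give, in turn, a reaction energy of -16.1 kcal/mol in electronic energy between the minima at the two ends of the path at B3LYP/def2-SVP//B3LYP-D3(BJ)/def2-SVP in the gas phase. Next stands a reaction energy of -17.5 kcal/mol in electronic energy between the minima at the two ends of the path at M06-2X/def2-TZVP//B3LYP-D3(BJ)/def2-SVP in the gas phase. The remaining level supplies a reaction energy of -15.1 kcal/mol in electronic energy between the minima at the two ends of the path at ωB97M-V/def2-TZVP//B3LYP-D3(BJ)/def2-SVP in the gas phase.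

What remains is each barrier set against that of the optimisation level, in the same sequence of levels. Going from B3LYP-D3(BJ)/def2-SVP to B3LYP/def2-SVP//B3LYP-D3(BJ)/def2-SVP, in electronic energy in the gas phase, moves the barrier, counted from the minimum at the reactant end of the path, by 0.1 kcal/mol, which counts as about the same. Going from B3LYP-D3(BJ)/def2-SVP to M06-2X/def2-TZVP//B3LYP-D3(BJ)/def2-SVP, in electronic energy in the gas phase, moves the barrier, counted from the minimum at the reactant end of the path, by 0.9 kcal/mol, which counts as about the same. For the remaining level, going from B3LYP-D3(BJ)/def2-SVP to ωB97M-V/def2-TZVP//B3LYP-D3(BJ)/def2-SVP, in electronic energy in the gas phase, raises the barrier, counted from the minimum at the reactant end of the path, by 1.6 kcal/mol.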